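`[Pd+:5](<-[OH:4][B-:2](O)([c:6]1cccs1)O)([c:3]1c(c(ccc1)S(=O)(Nc1ccc(cc1)-c1ccc2c([nH]nc2N)c1)=O)C#N)<-[P:1](C(C)(C)C)(C)C(C)(C)C`

Two aryl groups are in play: a thienyl ring sits on boron through C6, and a benzene ring sits on palladium through C3. That benzene ring carries a nitrile next to C3 and, beside the nitrile, a sulfonamide whose nitrogen leads to a phenylene ring and on to an aminoindazole. You asked which of the two moves, and the step itself answers: `[Pd+:5](<-[OH:4][B-:2](O)([c:6]1cccs1)O)([c:3]1c(c(ccc1)S(=O)(Nc1ccc(cc1)-c1ccc2c([nH]nc2N)c1)=O)C#N)<-[P:1](C(C)(C)C)(C)C(C)(C)C>>[Pd:5]([c:6]1cccs1)(<-[P:1](C(C)(C)C)(C(C)(C)C)C)(<-[OH:4][B:2](O)O)[c:3]1cccc(S(=O)(=O)Nc2ccc(cc2)-c2cc3c(cc2)c(n[nH]3)N)c1C#N`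

The coordinates and energies stem from OrbMol v2 (a neural network potential). Besides C3, Pd5 holds P1 and O4, and O4 is a hydroxyl oxygen linking palladium to boron. Besides O4 and C6, B2 holds two further hydroxyl groups. P1 belongs to di-tert-butylmethylphosphine. What happens here is an aryl transfer from boron to palladium (a transmetalation). The thienyl ring is the traveller: the bond Pd5-C6 is completed, and C6-B2 is lost. This is one step of the cycle, from a complex taken as already formed.

What does the drawing leave open? How far does C6 already reach toward palladium, and how do the atoms around Pd5 arrange themselves at the saddle point? At the start C6 is bound to B2 and already reaches the fourth site on Pd5. Pd5-C6 runs from 2.29 Å in the first minimum to 2.10 Å in the transition structure and to 2.03 Å in the second minimum. In the first minimum C6-B2 is 1.66 Å, at the saddle point 2.01 Å. In the first minimum Pd5-O4 is 2.12 Å, at the transition state 2.15 Å. Pd5-P1 runs from 2.28 Å through 2.33 Å at the saddle point to 2.39 Å. At the saddle point the four atoms on Pd5 pair off, C6 across from P1 and O4 across from C3. The angle C3-Pd5-C6 goes from 102° in the first minimum to 90° at the transition state and to 85° in the second minimum. The sum of the three oxygen-boron-oxygen angles at B2 moves from 329° through 344° in the transition state to 360°. In the drawn end form, Pd5 holds C6, C3, P1 and O4, and O4 ties Pd5 to a neutral B2 with its two hydroxyl groups.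

What does the passage cost? Gas-phase electronic energy is meant, counted from the starting form, if nothing else is said. The step asks a climb of 6.4 kcal/mol in electronic energy to the saddle point. The path was traced from one starting conformer. The free-energy scale gives 5.4 kcal/mol as the free energy of activation at 298 K (low modes treated after Grimme). From the second minimum, the step faces a barrier of 14.8 kcal/mol in electronic energy for the way back. Counted from the start, the final form is 8.4 kcal/mol lower in electronic energy. The free energy of the step at 298 K comes to -9.5 kcal/mol. The potential was fitted to ωB97M-V with def2-TZVPD.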